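`CC(C)(OC(F)(F)F)[C:4]#[CH:7].Cl[B:9](Cl)[Cl:2]>>CC(C)(OC(F)(F)F)/[C:4](=[CH:7]/[Cl:2])[B:9](Cl)Cl`

`CC(C)(C(F)(F)F)[C:4]#[CH:7].Cl[B:9](Cl)[Cl:2]>>CC(C)(C(F)(F)F)/[C:4](=[CH:7]/[Cl:2])[B:9](Cl)Cl`

The two reactions shown share their class: either one, taken from left to right as drawn, is a haloboration of an alkyne, boron and the halogen adding to one side over four centres.

Same in both members: boron trichloride is one of the two molecules on the left-hand side, and the other is a terminal alkyne with its triple bond between C4 and C7. C7 carries one hydrogen, and C4 is bonded to a quaternary carbon bearing two methyl groups. The right-hand side of each reaction is one molecule, an alkene with a dichloroboryl group on C4 and a chlorine on C7.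

The bond changes are the same for both members: C4-B9 forms, C7-Cl2 forms, and B9-Cl2 breaks. C4-C7 is drawn triple on the left-hand side and double on the right-hand side.

Now the one group that is changed. In the trifluoromethoxy member, the quaternary carbon carries a trifluoromethoxy group, attached through its oxygen. In the trifluoromethyl member, that carbon carries a trifluoromethyl group, attached through its carbon. This position is the same on both sides of each reaction. The quaternary carbon is the atom next to C4, and it stands between C4 and the changed group, which is therefore one atom further off from the atoms whose bonds change.

A reaction energy is, for both members, the difference between the separate, relaxed molecules of the two sides, left-hand side subtracted from right-hand side; which member has the lower, that is the more negative, reaction energy is said only for differences above 1.0 kcal/mol; only the medium changes; the reaction energies stay electronic and at B3LYP-D3(BJ)/def2-SVP; in the solvent model no structure is relaxed again: reactants and products stand as optimised in the gas phase.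

The reaction energies in the gas phase are -21.6 kcal/mol (the trifluoromethoxy member) and -19.5 kcal/mol (the trifluoromethyl member); the trifluoromethoxy member's reaction energy is the lower of the two, by 2.1 kcal/mol.

In a conductor-like polarizable continuum model of acetonitrile the trifluoromethoxy member shows a reaction energy of -20.2 kcal/mol, the trifluoromethyl member one of -18.8 kcal/mol: the trifluoromethoxy member is lower in reaction energy by 1.4 kcal/mol.

The trifluoromethyl member's reaction energy less the trifluoromethoxy member's equals the energy of an exchange on paper, in which the trifluoromethyl member's reaction runs forwards and the trifluoromethoxy member's backwards.

As the medium changes, the trifluoromethoxy member's reaction energy shifts by +1.4 kcal/mol, the trifluoromethyl member's by +0.7 kcal/mol; the difference was +2.1 kcal/mol and becomes +1.4 kcal/mol: a change of 0.7 kcal/mol.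

The count for this class covers 33 pairs built from 38 reactions: the median sizes are 1.1 kcal/mol for the shift of a reaction energy and 0.4 kcal/mol for the change of a difference; in eight pairs out of ten the change stays at 0.6 kcal/mol or less; for the 23 pairs that can be ranked in the gas phase, the ranking in the conductor-like model of acetonitrile is the same in 22, reversed in none and too close to call in 1; this pair was itself counted.

If the pair is a new one of this class, take the difference as it stands in the gas phase and use that value in the conductor-like model of acetonitrile: eight pairs out of ten stay within 0.6 kcal/mol; the lower member stays the lower in 22 of 23 pairs that can be ranked; single reaction energies are shifted at least twice as much, 1.1 kcal/mol against 0.4 kcal/mol in the median; the accuracy of the continuum model is not what these counts test.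

Held against that rule, this pair's difference changes by 0.7 kcal/mol, outside the rule's 0.6 kcal/mol; in the gas phase as in the conductor-like model of acetonitrile, the lower reaction energy belongs to the trifluoromethoxy member.

How often such an estimate holds was counted on some computed cases of the class; for further cases it may hold less often.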